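`CC(C)(C1OCCO1)[C:3]#[CH:8].C[S:6][OH:9]`

What happens to the bonds when this sulfenic acid adds to this alkyne?

Two bonds have to be made, C8-H9 and C3-S6, and one has to be broken, O9-H9, as the drawn reaction shows: `CC(C)(C1OCCO1)[C:3]#[CH:8].C[S:6][OH:9]>>CC(C)(C1OCCO1)[C:3](=[CH2:8])[S@:6](C)=[O:9]`.

As drawn, from left to right, this step is a syn addition of a sulfenic acid to an alkyne over five centres, giving the vinyl sulfoxide.

Take the alkyne. Its triple bond stands at the end of a chain: C8 carries one hydrogen, and C3 is bonded to a carbon with two methyl groups. That carbon is bonded in turn to a five-membered ring of three carbons and two oxygens, at the ring carbon that lies between the two oxygens. The sulfenic acid has S6 bonded to one methyl group and to O9, and O9 carries H9. In the vinyl sulfoxide, C8-C3 is drawn as a double bond, and C8 is a methylene end that holds the former H9 as well as its original hydrogen. S6 is bonded to three atoms there: the methyl carbon, C3 and O9. The sulfur-oxygen bond is drawn double, and the drawing gives one configuration at S6.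

The comparison is of electronic energies in the gas phase; by reaction energy is meant the difference between the separate, relaxed molecules of the two sides; both levels are run on one set of geometries, from B3LYP-D3(BJ)/def2-SVP.

The reaction energy of this step is -27.6 kcal/mol at B3LYP-D3(BJ)/def2-SVP, -30.6 kcal/mol at B3LYP-D3(BJ)/def2-TZVP: a shift of -3.0 kcal/mol.

In this class, with 289 steps counted, the median shift is -5.9 kcal/mol and eight of ten fall between -6.6 kcal/mol and -4.5 kcal/mol; this step is among those counted and lies over that span.

On a further step of the class, take 5.9 kcal/mol off the value at B3LYP-D3(BJ)/def2-SVP, and the result estimates that step's reaction energy at B3LYP-D3(BJ)/def2-TZVP, usually to within 1.4 kcal/mol, as far as that span reaches from the median; the margin is on the shift between the two levels alone, not on how accurate either level is.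

For this step the rule yields -27.6 kcal/mol less 5.9 kcal/mol, that is -33.5 kcal/mol; the calculation at B3LYP-D3(BJ)/def2-TZVP has -30.6 kcal/mol; the difference, 2.9 kcal/mol, is outside the margin.

How often such an estimate holds was counted on some computed cases of the class; for further cases it may hold less often.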